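The forecaster thought first of a shift of a carbon group from one ring atom to its neighbour. I write the step down to see what it saw: `O=C[C@:4]1([CH2:5]O)C[NH:3]1>>[O-]C=[C:4]1C[NH+:3]1[CH2:5]O`. I read it myself. C5 is the methylene carbon that bears the hydroxyl group. In the reactant it hangs on C4, the ring carbon that also bears the formyl group. N3 is the ring nitrogen bonded to C4. In the product C5 sits on N3, the nitrogen is drawn with a positive charge, and the oxygen of the former formyl group is drawn with a negative one. Two bonds change. C5-N3 forms. C5-C4 breaks. The three reacting atoms make a ring of three at the saddle point.

Now the forecast. The forecaster reasoned that the lone pair on nitrogen would attack C5 while the electron pair left on C4 would be taken up by the formyl group. It reasoned that moving an alkyl group through such a tight triangle beside a small ring would demand severe bending. It expected the product to be charge-separated, and it thought that without a solvent the two charged ends would find only small relief. The forecaster argued that the reactant should hold hardly any of that charge separation, so the transition state would have to build it. It therefore expected a strongly uphill step with a high barrier. It expected a late transition state, with the breaking bond long and the forming bond made in good part but still stretched.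

I turn to the geometry. The calculation gives C5-C4 measuring 1.53 Å in the reactant as the data set optimised it and C5-N3 measuring 1.48 Å in the product as the data set optimised it. At the saddle point it gives C5-N3 at 2.02 Å and C5-C4 at 2.25 Å at the transition state, with a single imaginary frequency of 690i cm-1.

How far has each bond come? A word on the measure: bond orders are Wiberg bond orders in the IAO basis and charges are IAO charges, at B3LYP-D3(BJ)/def2-SVP on the data set's geometries. The calculation finds that C5-C4 has made 76% of its change in bond order at the transition state, and that C5-N3 has made 39% of its change in bond order. On the average of the two: the two forming and breaking bonds have made 57% of their change in bond order on average. I look at the charges too. The calculation puts a charge of 0.03 e on C4 in the reactant as the data set optimised it and a charge of -0.22 e on C4 at the transition state.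

Next the energies. The convention: barriers are counted from the reactant as the data set optimised it; unless something else is named they are given in electronic energy, in the gas phase, at B97-D3/def2-mSVP. The energies at B97-D3/def2-mSVP are those of the data set of Grambow, Pattanaik and Green; the set checked that the motion of the imaginary mode fits the bonds that change and reports no path followed down from the saddle point; bond orders, charges and any energy named at B3LYP-D3(BJ)/def2-SVP are ours, on the data set's geometries. The calculation gives an 83.7 kcal/mol barrier in electronic energy at B97-D3/def2-mSVP in the gas phase (above the reactant as the data set optimised it). Between the two sides it gives a reaction energy of 39.6 kcal/mol in electronic energy at B97-D3/def2-mSVP in the gas phase (between the two sides as the data set optimised them). For the way back it gives a reverse barrier of 44.1 kcal/mol in electronic energy at B97-D3/def2-mSVP in the gas phase (above the product as the data set optimised it).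

I go through the verdicts one at a time. On the forming bond: the blind forecast of 1.90 Å for C5-N3 at the transition state came out 0.12 Å too short, which counts as a hit. On the breaking bond: the forecast of 2.20 Å for C5-C4 came out 0.05 Å too short, which counts as a hit. On the look of the saddle point: the blind forecast that the transition state would be late does not hold: the transition state is central. On the height: the blind forecast of 55.0 kcal/mol for the barrier in electronic energy at B97-D3/def2-mSVP in the gas phase (above the reactant as the data set optimised it) came out 28.7 kcal/mol too low.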